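`c1csc([C:5]#[N+:4][O-:1])c1.COC(=O)[C:3]#[C:8]C(F)(F)F`

The ring in which the bonds change has five atoms, O1, N4, C5, C3 and C8, and the labels mark them in the reaction as drawn: `c1csc([C:5]#[N+:4][O-:1])c1.COC(=O)[C:3]#[C:8]C(F)(F)F>>COC(=O)[c:3]1[c:5](-c2cccs2)[n:4][o:1][c:8]1C(F)(F)F`. The step drawn here, read from left to right, is a 1,3-dipolar cycloaddition of a nitrile oxide to an alkyne. Partner A is `[O-:1][N+:4]#[C:5]c1cccs1`, which bears O1, N4 and C5, and partner B is `COC(=O)[C:3]#[C:8]C(F)(F)F`, which bears C3 and C8.

In partner A, the chain C5, N4, O1 carries a formal positive charge on N4 and a formal negative charge on O1, and C5 bears the thiophene ring. In partner B, C3 bears the ester group and C8 bears the trifluoromethyl group. Reading across the arrow, two bonds form, C5-C3 and O1-C8, and none breaks. C5-N4 and C3-C8 are drawn as triple bonds on the left and as bonds of the new ring on the right. Several questions are open. How long are the two new contacts at the saddle point? Has one of them come further than the other? Does the path pass through an intermediate? Which partner gives electrons?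

The saddle point, with a single imaginary frequency of 373i cm-1, has 2.29 Å for C5-C3 and 2.13 Å for O1-C8 at the transition state. For the extent of bonding, bond orders are Wiberg bond orders in the IAO basis and charges are IAO charges, at B3LYP-D3(BJ)/def2-SVP. At this geometry the new contacts have C5-C3 with a bond order of 0.22 at the transition state and O1-C8 with a bond order of 0.26. C5-C3 has made 18% of its change in bond order, and O1-C8 has made 21% of its change in bond order. At the transition state, O1-C8 and C5-C3 are about equally far along. The bonds inside the partners stand at C5-N4 with a bond order of 2.08 at the transition state, C3-C8 with a bond order of 2.47 and N4-O1 with a bond order of 1.40. The transition state is early, and the path runs in one stage.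

Now the direction of electron flow. Partner A has given up 0.11 e of charge at the transition state, and partner B has taken up 0.11 e of charge at the transition state. Here the level is ωB97M-V/def2-TZVP//B3LYP-D3(BJ)/def2-SVP in the gas phase, energies are told in electronic energy and a barrier is measured from the complex of the two partners, save where something else is named. Two orbital pairings are open, one in each direction, and the gap from the HOMO of partner B to the LUMO of partner A at B3LYP-D3(BJ)/def2-SVP, 6.7 eV, is larger than the gap from the HOMO of partner A to the LUMO of partner B at B3LYP-D3(BJ)/def2-SVP, 4.2 eV.

What does it cost to bend each partner into its shape at the saddle point? In the calculation, the electronic distortion energy of partner B at B3LYP-D3(BJ)/def2-SVP in the gas phase, 6.8 kcal/mol, is smaller than that of partner A, 16.2 kcal/mol. Against this cost stands an electronic interaction energy of -19.9 kcal/mol between the two distorted partners at the transition state at B3LYP-D3(BJ)/def2-SVP in the gas phase.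

How high is the climb, and where does the step end? The calculation gives a barrier of 13.2 kcal/mol in electronic energy above the complex of the two partners at ωB97M-V/def2-TZVP//B3LYP-D3(BJ)/def2-SVP in the gas phase. The closed ring lies at the far end of the path, with a -79.9 kcal/mol reaction energy in electronic energy between the minima at the two ends of the path at ωB97M-V/def2-TZVP//B3LYP-D3(BJ)/def2-SVP in the gas phase.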